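`COC(=O)[C@H]1[C@H](/C=C\c2cc[c:2]([Br:3])cc2)C1(C)C.[Cu:6]<-1([N:5]2CCCC2=[O:4])<-[NH:1](C)CC[NH]1C>>[Cu:6]<-1([c:2]2ccc(/C=C\[C@@H]3C(C)(C)[C@H]3C(OC)=O)cc2)([N:5]2C(CCC2)=[O:4])([Br:3])<-[NH](CC[NH:1]1C)C`

The walk begins at the methyl ester, whose carbonyl carbon is bonded to a cyclopropane ring. The next ring carbon carries an alkene, the third ring carbon carries methyl groups, and the alkene leads to a benzene ring. At the para position of that ring stands C2, bonded to Br3, and this bromine ends the organic partner. The metal, Cu6, belongs to the second drawn molecule. It holds N5 of a five-membered lactam, whose carbonyl oxygen is O4, and both nitrogens of a diamine, one of which carries H1. Structures and energies were obtained with a neural network potential, OrbMol v2. The two molecules make up a single complex at the start. The ligands on Cu6 at the start include dimethylethylenediamine and a deprotonated pyrrolidinone. At the start the aryl halide lies beside the complex and is not bound to Cu6, so the barrier holds its whole approach. As drawn, the step is an oxidative addition of an aryl halide to a neutral copper complex. In the drawing Cu6-C2 and Cu6-Br3 form, and C2-Br3 breaks.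

How far does Cu6 stand from each incoming atom? At the transition state Cu6-C2 is 2.04 Å, in the product form 1.91 Å. At the transition state Cu6-Br3 is 2.38 Å, in the product form 2.35 Å. How far has the old bond gone at the saddle point? C2-Br3 comes to 2.22 Å at the saddle point, against 1.90 Å in the reactant form and 3.05 Å in the product form. What happens on the lactam side of the metal? Cu6-N5 is 1.98 Å in the transition structure and 1.90 Å in the product form. What angles does Cu6 hold? The angle C2-Cu6-Br3 is 60° at the saddle and 91° in the product form. The angle N5-Cu6-C2 is 99° at the saddle and 84° in the product form. Do the diamine and the lactam stay in touch through H1 and O4? The contact H1···O4 is 2.0 Å in the reactant form, 1.8 Å in the transition structure and 2.0 Å in the product form.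

OrbMol v2 approximates ωB97M-V/def2-TZVPD; a small network taught at that level on like steps corrected the electronic energies. Which spin state do the points carry? All three points were computed with paired spins, as a singlet. Gas-phase electronic energy is meant, counted from the starting form. The forward step faces a 17.2 kcal/mol barrier. Only one starting conformer and arrangement of the partners was followed. The second minimum sits 11.1 kcal/mol above the first. The energy profile also gives 6.1 kcal/mol for the reverse step. The remaining steps of the cycle were left out. Copper holds one nitrogen of the chelating ligand only loosely at the end of this step.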